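What can the drawing establish by itself? The step to examine is `O=[C:4]=[CH:2]/[CH:9]=[CH:8]\[CH:5]=[CH:6]/C1OCCO1>>O=[C:4]1[CH:2]=[CH:9][CH:8]=[CH:5][C@H:6]1C1OCCO1`. C4, at one end of the open chain, carries the oxygen atom and is doubly bonded to C2. C6, at the other end, carries a hydrogen atom and the dioxolane ring, joined through the ring carbon that stands between the two oxygen atoms. The four carbons in between, C2, C9, C8 and C5, each carry one hydrogen atom.

As drawn, from left to right, this step is a six-electron ring closure of a dienylketene to a cyclohexa-2,4-dienone.

Which bonds have to change? C4-C6 forms, and this new bond closes the chain into a ring. C2-C9 rises to a double bond, and C8-C5 does too. C4-C2 drops to a single bond, as do C9-C8 and C5-C6. The drawing is silent on everything else that has to be known. How far has the new bond come at the transition state? Do the bonds along the chain keep pace with it? What happens to the charges at its two ends? How high is the climb, and where does the step end?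

A sceptic needs definitions here: by bond order is meant the Wiberg bond order in the IAO basis, by charge the IAO charge, at B3LYP-D3(BJ)/def2-SVP. The optimised transition state has a C4-C6 distance of 2.22 Å at the transition state, set against a C4-C6 distance of 1.53 Å at the product end of the path. In the same structure the new link shows a bond order of 0.28 for C4-C6 at the transition state. Put as progress, C4-C6 stands at 28% of its change in bond order. The transition state is early.

What of the chain? The bonds that the drawing turns from single to double show a bond order of 1.29 for C2-C9 at the transition state and a bond order of 1.27 for C8-C5. The three that it turns from double to single show a bond order of 1.45 for C4-C2, a bond order of 1.54 for C9-C8 and a bond order of 1.52 for C5-C6.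

Now the two ends of the new bond. The ketene end appears as C4 with a charge of 0.46 e at the reactant end of the path, then as C4 with a charge of 0.41 e at the transition state. The other end appears as C6 with a charge of -0.16 e at the reactant end of the path, then as C6 with a charge of -0.22 e at the transition state.

Does the path pause at an intermediate on its way? The path runs in one stage.

How high, then, is the climb? For the energies, what follows is free energy (low modes after Grimme, 1 atm) at ωB97M-V/def2-TZVP on geometries from B3LYP-D3(BJ)/def2-SVP in the gas phase wherever nothing else is named, with each barrier counted from the minimum at the reactant end of the path. The calculation puts this ring closure at a barrier of 16.4 kcal/mol in free energy (low modes after Grimme, 1 atm) above the minimum at the reactant end of the path at ωB97M-V/def2-TZVP//B3LYP-D3(BJ)/def2-SVP in the gas phase.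

Where does the step end? The closed ring `O=C1C=CC=C[C@H]1C1OCCO1` comes with a -24.7 kcal/mol reaction energy in free energy (low modes after Grimme, 1 atm) between the minima at the two ends of the path at ωB97M-V/def2-TZVP//B3LYP-D3(BJ)/def2-SVP in the gas phase.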